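Which bonds change in this step, and what can I say about its barrier?

Start with the groups on the reacting atoms, in the step as drawn: `c1ccc([C:3]#[N+:5][CH2-:6])cc1.Fc1cccc([C:8]#[CH:1])c1>>Fc1cccc([C:8]2=[CH:1][C:3](c3ccccc3)=[N:5][CH2:6]2)c1`. As drawn, from left to right, this step is a 1,3-dipolar cycloaddition of a nitrile ylide to an alkyne.

Take the ylide, `[CH2-:6][N+:5]#[C:3]c1ccccc1`, atom by atom. C3 carries a phenyl group and a triple bond to N5, and N5 has a formal positive charge. N5 is joined to C6, a methylene end with a formal negative charge. Now the alkyne, `[CH:1]#[C:8]c1cccc(F)c1`. Its triple bond runs between C8 and C1. C8 carries a phenyl ring with a fluorine at the meta position, and C1 carries one hydrogen.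

Two bonds form. C3-C1 joins the carbon with the phenyl group to the alkyne carbon with the hydrogen, and C6-C8 joins the methylene carbon to the alkyne carbon with the fluorinated ring. In the product, `Fc1cccc([C:8]2=[CH:1][C:3](c3ccccc3)=[N:5][CH2:6]2)c1`, the C1-C8 bond is drawn double, and the carbon-nitrogen bond at C3 is also drawn double. That product is a five-membered ring of four carbons and one nitrogen, and its drawing has no formal charges.

A barrier is counted from the separated molecules; the geometries are those optimised in the gas phase, and a solvent model enters by single-point energies on them; the level is B3LYP-D3(BJ)/def2-SVP throughout, and the kind of energy is electronic. For this step the calculation gives a barrier of 3.8 kcal/mol in the gas phase and of 5.1 kcal/mol in a conductor-like polarizable continuum model of acetonitrile; that makes a shift of +1.3 kcal/mol. Across the 305 steps counted in this class, this change of medium moves the barrier by +1.8 kcal/mol in the median; +1.1 kcal/mol to +2.6 kcal/mol covers eight of ten steps; this step belongs to those counted and lies within that span. When a further step of the class is taken up, to get the barrier in the conductor-like model of acetonitrile, add 1.8 kcal/mol to the one in the gas phase, the margin being 0.8 kcal/mol, the farthest that the span runs from its median; the margin is on the shift alone, not on how true the continuum model is. This step's barrier by the rule is 3.8 kcal/mol plus 1.8 kcal/mol, which is 5.6 kcal/mol; computed in the conductor-like model of acetonitrile, the barrier is 5.1 kcal/mol, and that leaves 0.5 kcal/mol, inside the margin; with nothing added the gap would be 1.3 kcal/mol.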